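Start at the reactant end, with two small molecules and every bond still as drawn: `C[Si](C)(C)[N:3]=[N+:2]=[N-:4].COC(=O)C[C:5]#[CH:6]>>COC(=O)C[c:5]1[n:3]([Si](C)(C)C)[n:2][n:4][cH:6]1`. On the azide side, a trimethylsilyl group stands on N3, N3 is joined to N2, and N2 is joined to N4, the outer nitrogen of the chain. On the alkyne side, C6 is the carbon that carries the hydrogen, and C5 is the carbon that carries the side chain, a methylene group and then the methyl ester. Those five atoms, three nitrogens and two carbons, are the ones to keep an eye on. The silyl group and the ester side chain stay attached in the drawing.

The step drawn here, read from left to right, is a 1,3-dipolar cycloaddition of an azide to an alkyne.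

Reading the drawing from left to right, two bonds form: N3-C5 and N4-C6. No atom leaves either molecule. The product, `COC(=O)C[c:5]1[cH:6][n:4][n:2][n:3]1[Si](C)(C)C`, is a five-membered ring of three nitrogens and two carbons. The drawing pairs the nitrogen that bears the silyl group with the carbon that bears the side chain, and the outer nitrogen with the carbon that carries the hydrogen. The carbon-carbon triple bond of the alkyne, C5-C6, now lies inside that ring. Along the path two gaps have to close, one between N3 and C5 and one between N4 and C6.

By bond order is meant the Wiberg bond order in the IAO basis, by charge the IAO charge. Unless something else is named, barriers are counted from the complex of the two partners and given in electronic energy, in the gas phase, at B3LYP-D3(BJ)/def2-SVP.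

Look at N3 with C5 and N4 with C6: the point at 2% of the stretch of the path in which the bonds change has an electronic energy at B3LYP-D3(BJ)/def2-SVP in the gas phase of 14.4 kcal/mol above the complex of the two partners, with 2.48 Å for N3-C5 (bond order 0.07), 2.43 Å for N4-C6 (0.08). The path has a single stage.

Where does the transition state lie? The transition state lies at 32% of the stretch of the path in which the bonds change.

How far have the two forming bonds come at that saddle point? The two forming bonds have made 25% of their change in bond order at the transition state, on average: by that measure (under 40% early, over 60% late) it is early; where it lies on the way, in per cent of the stretch, is another measure.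

How high is the barrier? In the calculation, the climb comes out as a 23.5 kcal/mol barrier above the complex of the two partners, in electronic energy at B3LYP-D3(BJ)/def2-SVP in the gas phase. Beside it stands a 27.5 kcal/mol barrier above the complex of the two partners, in electronic energy at ωB97M-V/def2-TZVP//B3LYP-D3(BJ)/def2-SVP in the gas phase.

And at the transition state itself, how far apart do N3 and C5 stand, and N4 and C6? The point at 32% of the stretch of the path in which the bonds change has an electronic energy at B3LYP-D3(BJ)/def2-SVP in the gas phase of 23.5 kcal/mol above the complex of the two partners, with 2.21 Å for N3-C5 (bond order 0.29), 2.07 Å for N4-C6 (0.36).

The point at 32% of that stretch is not the path's end: its energy stands 83.2 kcal/mol above the minimum at the product end of the path. The calculation finds a reaction energy of -59.7 kcal/mol between the minima at the two ends of the path, in electronic energy at B3LYP-D3(BJ)/def2-SVP in the gas phase.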